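The imine `C/[N:4]=[CH:5]/C` carries a methyl group on N4 and, on C5, a methyl group and one hydrogen, with a double bond joining N4 and C5. Peroxyacetic acid `C[C:9](=O)[O:3]O` has C9 as its carbonyl carbon, which bears a methyl group and a doubly bonded oxygen. O3 is the peroxy oxygen bonded to C9, and the second peroxy oxygen, bonded to O3, bears the hydrogen. The reaction as drawn is `C/[N:4]=[CH:5]/C.C[C:9](=O)[O:3]O>>C[N:4]([C:9](C)=O)[CH:5](C)[O:3]O`. Sorted by what happens to the bonds, this step stands with steps that start from two molecules, from a public data set, recomputed at one level, in which likewise a carbon-nitrogen bond forms, a carbon-oxygen bond forms, a carbon-oxygen bond breaks and a carbon-nitrogen double bond becomes a single bond. Membership goes by the changing bonds and by which of them share an atom, not by what else the molecules bear; the largest member has 10 non-hydrogen atoms. Four atoms carry the change: N4 and C5 of the imine, C9 and O3 of the acid. The acid divides at C9-O3, which breaks: on one side stands the acetyl group with C9, on the other the hydroperoxy group with O3. The acetyl carbon C9 bonds to the imine nitrogen, and N4-C9 forms. O3 bonds to the imine carbon, and C5-O3 forms. C5-N4 drops to a single bond in the same step. At the saddle point N4, C9, O3 and C5 make up a ring of four atoms. New in the product `C[C:9](=O)[N:4](C)[CH:5](C)[O:3]O` are an amide at N4, which now bears the acetyl group beside its methyl group and C5, and a hydroperoxy group at C5, which keeps its methyl group and its hydrogen. In this class two molecules meet at the saddle point; level, geometries and harmonic frequencies: B3LYP-D3(BJ)/def2-SVP; ideal gases, 298.15 K, 1 atm each; barriers count from the separated molecules. From electronic to Gibbs free energy a barrier adds three changes: zero-point energy, thermal enthalpy, and entropy times minus the temperature. A correction of +14.0 kcal/mol leads from this step's barrier of 37.4 kcal/mol in electronic energy to 51.4 kcal/mol in free energy. Taken alone the entropy term amounts to +13.2 kcal/mol; joining two freely moving molecules into one unit at the saddle point trades translation and rotation for vibration. Over 65 counted steps of the class: a median correction of +12.3 kcal/mol, +10.7 kcal/mol to +14.0 kcal/mol for four in five; this step's correction lies at the upper end of that range. With 12.3 kcal/mol added, the electronic barrier met the barrier in free energy within 1.7 kcal/mol in at least four of five counted steps; the same serves for a further step of the class. Tried on this step: 37.4 kcal/mol and 12.3 kcal/mol add up to 49.7 kcal/mol; the calculation gives 51.4 kcal/mol: 1.7 kcal/mol off, inside the margin.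

How often such an estimate holds was counted on some computed cases of the class; for further cases it may hold less often.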